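`CN(C)c1ccc([C:4]#[C:8][CH2:3][O:5][CH:1]=[CH2:2])cc1`

On the board, C4 carries the aryl ring, and that ring bears a dimethylamino group para to C4. C4 is triply bonded to C8, C8 is bonded to the methylene carbon C3, and C3 is bonded to the ether oxygen O5. O5 carries the vinyl group, with C1 on the oxygen and C2 as its terminal methylene. We write the step out in full: `CN(C)c1ccc([C:4]#[C:8][CH2:3][O:5][CH:1]=[CH2:2])cc1>>CN(C)c1ccc([C:4]([CH2:2][CH:1]=[O:5])=[C:8]=[CH2:3])cc1`. Reading across the arrow, C2-C4 forms and O5-C3 breaks. C1-O5 rises to a double bond, C3-C8 rises to a double bond, C4-C8 drops from a triple to a double bond, and C2-C1 drops to a single bond. The right-hand side carries an aldehyde at C1 and an allene running through C4, C8 and C3.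

As drawn, from left to right, this step is a propargyl Claisen-type [3,3]-sigmatropic rearrangement to an allene.

What would we expect from these drawings alone? The forecaster reasoned that no intermediate was plausible. The electrons would move through one cyclic array, so the path should run in a single stage through one transition state. For the height, the forecaster argued that turning the linear alkyne into an allene would push the barrier up. The donating aryl ring on C4 should pull the other way, and the forecaster concluded on a figure from the balance of the two. On timing, the forecaster reasoned that O5-C3 would have to lengthen before C2 and C4 could come within bonding range. It expected O5-C3 to change before C2-C4. It also expected the six-membered array to be only partly reorganised at the saddle, so the transition state should lie centrally.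

We now walk the path, and two conventions go on the board. Unless something else is named, an energy here is an electronic energy at B3LYP-D3(BJ)/def2-SVP in the gas phase and a barrier is counted from the minimum at the reactant end of the path. By bond order is meant the Wiberg bond order in the IAO basis.

Our pens go to C2-C4 and O5-C3. Once 1% of the stretch of the path in which the bonds change lies behind, the electronic energy at B3LYP-D3(BJ)/def2-SVP in the gas phase has come to 14.6 kcal/mol above the minimum at the reactant end of the path; C2-C4 measures 2.64 Å (bond order 0.04), O5-C3 measures 1.48 Å (0.87).

How high is the pass? The calculation gives a barrier of 33.2 kcal/mol in electronic energy above the minimum at the reactant end of the path at ωB97M-V/def2-TZVP//B3LYP-D3(BJ)/def2-SVP in the gas phase. Beside it we write a barrier of 28.0 kcal/mol in electronic energy above the minimum at the reactant end of the path at B3LYP-D3(BJ)/def2-SVP in the gas phase. The blind forecast of 28.0 kcal/mol for the barrier in electronic energy above the minimum at the reactant end of the path at B3LYP-D3(BJ)/def2-SVP in the gas phase is exactly the calculated value and counts as a hit.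

Where on the path does the transition state lie? The transition state comes at 38% of the stretch of the path in which the bonds change. The blind forecast that the transition state would be central holds: early or late is judged here by the bond orders: on average the two forming and breaking bonds have come 42% of their way at the transition state (early under 40%, late over 60%), which makes it central; the place on the way, in per cent of the stretch, is a second measure.

Do the two bonds change together or one after the other? The blind forecast that the path would run in one stage holds: along the path the bonds change in one stage. Each bond has its own mark on the stretch, so we write both down. O5-C3 reaches half of its change at 35% of the stretch of the path in which the bonds change, and C2-C4 reaches half of its change at 54% of that stretch. At the transition state, O5-C3 is further along than C2-C4. On the sequence, the blind forecast that O5-C3 would change before C2-C4 along the path has the numbers leaning in its favour: they put O5-C3 ahead, though not by enough on every measure for a firm call.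

Now we return to C2-C4 and O5-C3 once more. Once 76% of the stretch of the path in which the bonds change lies behind, the electronic energy at B3LYP-D3(BJ)/def2-SVP in the gas phase has come to 11.3 kcal/mol above the minimum at the reactant end of the path; C2-C4 measures 1.82 Å (bond order 0.76), O5-C3 measures 2.27 Å (0.09).

The point at 76% of that stretch is not the path's end: its energy stands 31.3 kcal/mol above the minimum at the product end of the path. The calculation finds a reaction energy of -20.0 kcal/mol in electronic energy between the minima at the two ends of the path at B3LYP-D3(BJ)/def2-SVP in the gas phase.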